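Student: How do I judge the height of the barrier for a formyl shift that opens a cyclopropane, and where its saddle point lies between the two sides?

Here is the problem as it is set. Take the rearrangement `N[C@H:3]([CH:8]=O)[C@H:5]1C[C@H:1]1N>>N/[CH:3]=[CH:5]\C[C@@H:1](N)[CH:8]=O`. Wanted are the barrier and the kind of transition state, whether it stands near one side or between them. The convention is this: barriers are counted from the reactant as the data set optimised it on its own; unless something else is named they are given in electronic energy, in the gas phase, at B3LYP-D3/TZVP. Bond orders and charges are ours, at B3LYP-D3(BJ)/def2-SVP on the geometries of the RGD1 data set; the energies are that set's own, at B3LYP-D3/TZVP; the set assigned the saddle point to this reaction with a trained classifier, and it reports no path followed from it at a DFT level. The data set lists this step in the opposite direction: the side told here as the reactant is the one that it lists as the product, and the barrier told here is counted from the data set's own energies of the saddle point and of that side.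

Now the solution, beginning with the drawn structures. In the reactant C3 carries an amino group, the formyl carbon C8 and the ring carbon C5. C5 and C1 are two corners of a three-membered ring whose remaining corner is a methylene group, and C1 carries the other amino group. In the product the ring is gone. C1-C5 breaks, C8-C3 breaks, and C1-C8 forms, so that the formyl group stands on C1. C3-C5 rises to a double bond, with the amino group of C3 on one of its carbons. The four reacting atoms C1, C5, C3 and C8 make up a four-membered ring at the saddle point.

What would one expect from the structures alone? A forecaster who saw no number reasoned that the formyl carbon would have to bridge the gap between C3 and C1 with weak bonding to either. It reasoned that three bonds partly made or broken at once should cost a great deal of energy. The forecaster thought that the amino group on C3 could steady positive character there as C8-C3 stretches, and that this should ease the loosening of that bond. The forecaster argued that the amino group on C1 would resist negative character at C1, and that this should make C1-C5 costly to break. The opening of the small ring and the enamine of the product were expected to pull the reaction forward but to help the saddle point only slightly. On the lengths, the forecaster expected both breaking bonds to be stretched but not severed. It reasoned that C1-C5 should be the longer of the two because the amino group at C3 would keep C8-C3 partly bonded.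

Now the height. The calculation gives a 59.4 kcal/mol barrier in electronic energy at B3LYP-D3/TZVP in the gas phase (above the reactant as the data set optimised it on its own). On the barrier: the blind forecast of 42.0 kcal/mol for the barrier in electronic energy at B3LYP-D3/TZVP in the gas phase (above the reactant as the data set optimised it on its own) lies 17.4 kcal/mol under the calculated value. For the balance of the two sides the calculation gives a reaction energy in electronic energy at B3LYP-D3/TZVP in the gas phase (between the molecules of the two sides, each as the data set optimised it on its own) that comes to -18.1 kcal/mol. For the way back the calculation gives a 77.5 kcal/mol reverse barrier in electronic energy at B3LYP-D3/TZVP in the gas phase (above the product as the data set optimised it on its own).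

Next the geometry of the four-membered ring. The calculated saddle point shows lengths of 2.06 Å for C1-C5 and 1.78 Å for C8-C3 and 2.10 Å for C1-C8 at the transition state. On the ring bond: the forecast of 2.15 Å for C1-C5 is 0.09 Å longer than the calculated value and counts as a hit. On the bond to the formyl carbon: the forecast of 2.05 Å for C8-C3 is 0.27 Å longer than the calculated value.

The remaining question is how far each bond has changed at the saddle point. A word on terms: by bond order is meant the Wiberg bond order in the IAO basis, by charge the IAO charge, at B3LYP-D3(BJ)/def2-SVP on the data set's geometries. For the ring bond, C1-C5 has made 75% of its change in bond order at the transition state. Around the formyl carbon, C8-C3 has made 42% of its change in bond order, and C1-C8 has made 44% of its change in bond order. The calculation also finds C3-C5 with a bond order of 1.18. Over the whole set, the three forming and breaking bonds have made 54% of their change in bond order on average, and this is a central transition state.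

Answer: a barrier of 59.4 kcal/mol in electronic energy at B3LYP-D3/TZVP in the gas phase (above the reactant as the data set optimised it on its own); a central transition state.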